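Notes to self on `C[C:4](N)([CH2:5]O)[CH2:6][O:8]N>>C[C:4](N)([O:8]N)[CH2:6][CH2:5]O`. Start with what the drawing shows. C4 is a quaternary carbon: it carries a methyl group, an amino group, the hydroxymethyl carbon C5 and the methylene C6. C6 in turn carries O8, the oxygen of the aminooxy group. In the product `C[C:4](N)([CH2:6][CH2:5]O)[O:8]N` the two substituents have swapped places across the link between C4 and C6. C4-C5 breaks and C6-O8 breaks. C6-C5 forms and C4-O8 forms. The reacting atoms C4, C5, C6 and O8 make up a ring of four atoms at the transition state.

What would one expect from the structures alone? The forecaster reasoned that swapping two single bonds in one step should be costly, since both migrating groups would have to sit in partly bonded bridging positions at once with no pi system to help. It therefore expected a high barrier. On the sequence, the forecaster thought that the aminooxy group should leave C6 readily and that the amino group on C4 could steady positive character there. The forecaster pictured O8 pulling away from C6 to begin with, C5 then sliding across as a bridge, and O8 closing onto C4 only at the end. The forecaster argued that the carbon shift would have to be developed before the oxygen could finish its move, so it expected a late transition state. It also expected the path to run in two stages, with the loss of the old carbon-oxygen bond and the carbon shift as one phase and the closure onto C4 as a second.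

Now the calculation. Conventions, so I do not forget them: energies are given in electronic energy at B3LYP-D3(BJ)/def2-SVP in the gas phase, unless something else is named, and a barrier is counted from the minimum at the reactant end of the path; and the bond orders are of Wiberg's kind, in the IAO basis.

Where is the top of the path, and where do the four atoms stand there? The thing to look at is how each of the two old bonds compares with the two new contacts: at 36% of the stretch of the path in which the bonds change the electronic energy at B3LYP-D3(BJ)/def2-SVP in the gas phase is 77.1 kcal/mol above the minimum at the reactant end of the path, with C6-C5 at 2.11 Å (bond order 0.38), C4-O8 at 2.48 Å (0.07), C4-C5 at 2.25 Å (0.24), C6-O8 at 2.10 Å (0.26). At the saddle point itself, C4-C5 and C6-O8 are about equally far along at the transition state, and C6-C5 is further along than C4-O8 at the transition state. As to location: the blind forecast that the transition state would be late does not hold: judged by how far the bond changes have come, the transition state is central.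

The climb comes out as a barrier of 77.1 kcal/mol in electronic energy above the minimum at the reactant end of the path at B3LYP-D3(BJ)/def2-SVP in the gas phase. On the same geometries the second method returns a barrier of 83.3 kcal/mol in electronic energy above the minimum at the reactant end of the path at ωB97M-V/def2-TZVP//B3LYP-D3(BJ)/def2-SVP in the gas phase. For the height, the blind forecast of 58.0 kcal/mol for the barrier in electronic energy above the minimum at the reactant end of the path at B3LYP-D3(BJ)/def2-SVP in the gas phase came out 19.1 kcal/mol too low.

Do the bonds change one after the other? For the two bonds to oxygen, C6-O8 reaches half of its change at 27% of the stretch of the path in which the bonds change, whereas C4-O8 reaches half of its change at 72% of that stretch. The blind forecast that C6-O8 would change before C4-O8 along the path holds: along the path C6-O8 changes before C4-O8. The carbon shift can be set against the oxygen closure as well: along the path C6-C5 changes before C4-O8.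

Regarding the number of phases, the blind forecast that the path would run in two stages does not hold: the path has a single stage.

What remains is the product end of the stretch. There the contact to watch is the one between C4 and O8, next to the carbon-carbon bond made by C5: at 98% of the stretch of the path in which the bonds change the electronic energy at B3LYP-D3(BJ)/def2-SVP in the gas phase is 10.4 kcal/mol above the minimum at the reactant end of the path, with C6-C5 at 1.53 Å (bond order 0.99), C4-O8 at 1.76 Å (0.70), C4-C5 at 2.55 Å (0.01), C6-O8 at 2.46 Å (0.01).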